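In `N#CC[C:2](CC#N)=[C:6]=O.C[C:3]#[CH:5]>>C[C:3]1=[CH:5][C:2](CC#N)(CC#N)[C:6]1=O`, the bonds to be made are C2-C5 and C6-C3, and the bonds that lose order are C2-C6 and C3-C5. As drawn, from left to right, this step is a [2+2] cycloaddition of a ketene with an alkyne to a cyclobutenone. The ketene is `N#CC[C:2](=[C:6]=O)CC#N`. Its carbon C2 carries two cyanomethyl groups, each a methylene joined to a cyano group, and holds no hydrogen atom. C2 is double-bonded to C6, and C6 is double-bonded to the oxygen atom. The alkyne is propyne, `[CH:5]#[C:3]C`: C3 and C5 are joined by a triple bond, C3 carries a methyl group and C5 carries a hydrogen atom. Two bonds form and none breaks. C2-C5 forms between the ketene carbon with the two cyanomethyl groups and the alkyne carbon with the hydrogen atom. C6-C3 forms between the ketene carbon with the oxygen atom and the alkyne carbon with the methyl group. C2-C6 drops to a single bond, and C3-C5 drops to a double bond. The carbon-oxygen double bond, the cyano groups and the methyl group stay as drawn. What is new in `C[C:3]1=[CH:5][C:2](CC#N)(CC#N)[C:6]1=O` is a four-membered ring of carbon atoms, C2, C5, C3 and C6. In that ring, C2 is a saturated carbon bearing both cyanomethyl groups, C6 is a ketone carbon, and the ring double bond joins C3, with its methyl group, to C5, with its hydrogen atom. The two cyanomethyl groups are identical, so C2 is no stereocentre. On geometries from B3LYP-D3(BJ)/def2-SVP throughout: electronic energies in the gas phase, with barriers from the separated molecules. +6.1 kcal/mol: by so much this step's barrier moves from B3LYP-D3(BJ)/def2-SVP, 18.7 kcal/mol, to ωB97M-V/def2-TZVP, 24.8 kcal/mol. Among the 70 steps of its class computed alike the median move is +6.7 kcal/mol; between +5.8 kcal/mol and +8.1 kcal/mol lie eight of ten: this step lies inside that span. What to allow for on a next step of this class computed alike: 1.4 kcal/mol around the barrier at B3LYP-D3(BJ)/def2-SVP with the class's median added, as in eight of ten or more of these steps. This step's own sum, 25.4 kcal/mol, misses its barrier at ωB97M-V/def2-TZVP by 0.6 kcal/mol: within the allowance; without the median added the miss is 6.1 kcal/mol; this step is itself among the 70 steps counted.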